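When a methyl hydrogen crosses to the opposite end of this nitrile imine, where does it stand at the top of the path, and how high is that top?

The step as drawn is `C[C:1]#[N+:10][N-:9][C:4](CC#N)=[C:8](C)[CH3:7]>>C/[CH:1]=[N:10]/[N:9]=[C:4](/CC#N)[C:8](C)=[CH2:7]`. The step drawn here, read from left to right, is a [1,6] shift of hydrogen from a methyl group, cis to the dipole on the far carbon of the vinyl group, to the nitrile carbon of an N-vinyl nitrile imine, giving an azine. This shift is one of two rival steps of this nitrile imine, and this calculation does not show it to beat the other, ring closure to a 4H-pyrazole.

Start with the drawing. H7 sits on C7, a methyl carbon on C8, and C8 carries a second methyl group. C8 is double-bonded to C4, which also bears a methylene with a cyano group on it. C4 is joined to N9, the atom with the formal negative charge. N9 is joined to N10, the atom with the formal positive charge, and N10 is triple-bonded to C1, which carries the remaining methyl group.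

H7 has to travel between the two ends of the chain C7, C8, C4, N9, N10, C1. So H7-C7 breaks and H7-C1 forms. The rest of the chain is redrawn with it: C7-C8 rises to a double bond, C8-C4 drops to a single bond, C4-N9 rises to a double bond, and N10-C1 goes from triple to double.

What are the two ends of the hydrogen's trip like? The reactant has H7-C7 measuring 1.11 Å at the reactant end of the path, and the azine has H7-C1 measuring 1.10 Å at the product end of the path. And between them? The saddle point has H7-C1 at 1.39 Å and H7-C7 at 1.34 Å at the transition state, along with a single imaginary frequency of 1246i cm-1. Of the stretching of the two forming and breaking bonds in the imaginary mode, H7-C1 makes up 50%.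

How far has each bond come? Charges are IAO charges and bond orders are Wiberg bond orders in the IAO basis, at B3LYP-D3(BJ)/def2-SVP. H7-C1 has made 45% of its change in bond order at the transition state, and H7-C7 has made 47% of its change in bond order. At the transition state, H7-C7 and H7-C1 are about equally far along, and this is a central transition state.

And the chain between the two ends? The saddle point carries a bond order of 1.28 for C7-C8 at the transition state, a bond order of 1.45 for C8-C4 and a bond order of 1.31 for C4-N9. Does anything stop along the way? Along the path the bonds change in one stage.

Does the hydrogen carry charge as it moves? The calculation has 0.13 e on H7 at the reactant end of the path and 0.12 e on H7 at the transition state.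

Now the energy. Unless something else is named, an energy here is an electronic energy at ωB97M-V/def2-TZVP on geometries from B3LYP-D3(BJ)/def2-SVP in the gas phase and a barrier is counted from the minimum at the reactant end of the path. How high is the top? The calculation gives a 22.9 kcal/mol barrier in electronic energy above the minimum at the reactant end of the path at ωB97M-V/def2-TZVP//B3LYP-D3(BJ)/def2-SVP in the gas phase. What happens with a solvent around the molecule? The barrier, counted from the reactant at its lowest located minimum, falls by 1.7 kcal/mol on the way from the gas phase into a conductor-like polarizable continuum model of acetonitrile, at B3LYP-D3(BJ)/def2-SVP, in electronic energy.

Where does the step end? The azine comes out with a -25.9 kcal/mol reaction energy in electronic energy between the minima at the two ends of the path at ωB97M-V/def2-TZVP//B3LYP-D3(BJ)/def2-SVP in the gas phase.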